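Start with the groups on the reacting atoms. The step as drawn is `C[Si](C)(C)C[N:5]=[N+:9]=[N-:7].C[C:4]#[CH:1]>>C[Si](C)(C)C[n:5]1[n:9][n:7][cH:1][c:4]1C`. On the azide, N5 carries a methylene group, and that methylene carries a trimethylsilyl group, so the silicon stands one carbon away from the reacting nitrogen. N9 is the middle nitrogen, and N7 is the open end of the chain, with no group on it. On the alkyne, C4 carries a methyl group and C1 carries a hydrogen. As drawn, from left to right, this step is a 1,3-dipolar cycloaddition of an azide to an alkyne. Two bonds form: N5-C4 and N7-C1. So the nitrogen with the silylmethyl arm joins the carbon with the methyl group, and in the product those two groups stand on neighbouring ring atoms. The ring of the product as drawn holds N5, N9, N7, C1 and C4.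

The saddle point and the minima on both sides were optimised at B3LYP-D3(BJ)/def2-SVP, and at the saddle point the reacting atoms form a ring of five atoms. Every other level here is a single point on those geometries. How high is the climb to that saddle point? How much energy separates the two ends of the step? And how far do these numbers differ from one level to the next?

Unless something else is named, barriers are counted from the separated molecules and given in electronic energy, in the gas phase, at B3LYP-D3(BJ)/def2-SVP. The azide and the alkyne face a barrier of 14.0 kcal/mol above the separated molecules, in electronic energy at B3LYP-D3(BJ)/def2-SVP in the gas phase. Between the starting pair and the ring product, the calculation finds a reaction energy of -76.1 kcal/mol between the separate, relaxed molecules of the two sides, in electronic energy at B3LYP-D3(BJ)/def2-SVP in the gas phase.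

Anyone opening a paper on this step meets a barrier at some level, so the level has to be read along with the number. Now the other levels, one name after another.

On those geometries, the first name brings a barrier of 19.5 kcal/mol above the separated molecules, in electronic energy at B3LYP/6-31G(d)//B3LYP-D3(BJ)/def2-SVP in the gas phase. For the two ends of the step it brings a reaction energy of -70.9 kcal/mol between the separate, relaxed molecules of the two sides, in electronic energy at B3LYP/6-31G(d)//B3LYP-D3(BJ)/def2-SVP in the gas phase. Set against B3LYP-D3(BJ)/def2-SVP, B3LYP/6-31G(d)//B3LYP-D3(BJ)/def2-SVP raises the barrier, counted from the separated molecules, by 5.5 kcal/mol; both barriers are in electronic energy in the gas phase.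

What does the next name give for the same two questions? The climb to the saddle point comes out as a barrier of 17.1 kcal/mol above the separated molecules, in electronic energy at PBE0-D3(BJ)/def2-TZVP//B3LYP-D3(BJ)/def2-SVP in the gas phase. The two ends of the step are separated by a reaction energy of -79.1 kcal/mol between the separate, relaxed molecules of the two sides, in electronic energy at PBE0-D3(BJ)/def2-TZVP//B3LYP-D3(BJ)/def2-SVP in the gas phase. Set against B3LYP-D3(BJ)/def2-SVP, PBE0-D3(BJ)/def2-TZVP//B3LYP-D3(BJ)/def2-SVP raises the barrier, counted from the separated molecules, by 3.1 kcal/mol; both barriers are in electronic energy in the gas phase.

Then comes a third name, again on the geometries from the start. Here the azide and the alkyne face a barrier of 20.0 kcal/mol above the separated molecules, in electronic energy at M06-2X/6-311+G(d,p)//B3LYP-D3(BJ)/def2-SVP in the gas phase. For the passage to the ring product, the same geometries yield a reaction energy of -75.6 kcal/mol between the separate, relaxed molecules of the two sides, in electronic energy at M06-2X/6-311+G(d,p)//B3LYP-D3(BJ)/def2-SVP in the gas phase. Set against B3LYP-D3(BJ)/def2-SVP, M06-2X/6-311+G(d,p)//B3LYP-D3(BJ)/def2-SVP raises the barrier, counted from the separated molecules, by 6.0 kcal/mol; both barriers are in electronic energy in the gas phase.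

One name remains. On the same geometries it gives a barrier of 20.0 kcal/mol above the separated molecules, in electronic energy at ωB97M-V/def2-TZVP//B3LYP-D3(BJ)/def2-SVP in the gas phase. Between the starting pair and the ring product stands a reaction energy of -76.2 kcal/mol between the separate, relaxed molecules of the two sides, in electronic energy at ωB97M-V/def2-TZVP//B3LYP-D3(BJ)/def2-SVP in the gas phase. Set against B3LYP-D3(BJ)/def2-SVP, ωB97M-V/def2-TZVP//B3LYP-D3(BJ)/def2-SVP raises the barrier, counted from the separated molecules, by 6.0 kcal/mol; both barriers are in electronic energy in the gas phase.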